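Question: for the rearrangement `[H]/N=[C:3](\N)[NH:4]/[C:9](C)=[N:6]/C>>[H]/N=[C:3](\N)[N:6](C)/[C:9](C)=[N:4]/[H]`, how high is the barrier at each of the levels applied to the stationary points, and by how much does it differ from the value at the level of the geometry?

Start with the structures as drawn. In the reactant `[H]/N=[C:3](\N)[NH:4]/[C:9](C)=[N:6]/C`, C3 carries an imine nitrogen with one hydrogen, an amino group, and N4. N4 bears one hydrogen and links C3 to C9. C9 carries a methyl group and is drawn with a double bond to N6, which bears a methyl group of its own. In the product `[H]/N=[C:3](\N)[N:6](C)/[C:9](C)=[N:4]/[H]`, C3 keeps its imine nitrogen and its amino group, but its third neighbour is now N6, which still holds its methyl group and is still joined to C9. N4 remains on C9 with its hydrogen.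

Reading the two drawings against each other gives the changes. N6-C3 forms. C3-N4 breaks. C9-N4 rises to a double bond, and N6-C9 drops to a single bond. C3 thus passes from one nitrogen on C9 to the other. At the saddle point the reacting atoms C3, N4, C9 and N6 form a ring of four atoms.

The saddle point and the minima on both sides of it were optimised at B3LYP-D3(BJ)/def2-SVP in the gas phase; the other levels are single points on those structures. What does such a four-membered passage cost, and how does the answer depend on the level named with it?

As a convention, energies are given in electronic energy at B3LYP-D3(BJ)/def2-SVP in the gas phase, unless something else is named, and a barrier is counted from the minimum at the reactant end of the path.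

For this migration of C3, the barrier in electronic energy above the minimum at the reactant end of the path in the gas phase, always with the saddle point and the minima on both sides as optimised at B3LYP-D3(BJ)/def2-SVP, comes to 60.6 kcal/mol at B3LYP-D3(BJ)/def2-SVP, 60.5 kcal/mol at B3LYP/def2-SVP and 58.9 kcal/mol at M06-2X/def2-TZVP.

Next comes the energy between the two ends of the path. The geometry's own level yields a reaction energy in electronic energy between the minima at the two ends of the path at B3LYP-D3(BJ)/def2-SVP in the gas phase that comes to 3.0 kcal/mol. With the dispersion term left out, the step has a reaction energy in electronic energy between the minima at the two ends of the path at B3LYP/def2-SVP//B3LYP-D3(BJ)/def2-SVP in the gas phase that comes to 4.1 kcal/mol. The third level assigns it a reaction energy in electronic energy between the minima at the two ends of the path at M06-2X/def2-TZVP//B3LYP-D3(BJ)/def2-SVP in the gas phase that comes to 2.9 kcal/mol.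

Now the shifts of the barrier, in the same order of levels. For the dispersion term, at B3LYP-D3(BJ)/def2-SVP, in electronic energy, the D3(BJ) dispersion term moves the barrier, counted from the minimum at the reactant end of the path, by 0.1 kcal/mol, which counts as about the same. For the third level, in electronic energy in the gas phase, the change from B3LYP-D3(BJ)/def2-SVP to M06-2X/def2-TZVP//B3LYP-D3(BJ)/def2-SVP lowers the barrier, counted from the minimum at the reactant end of the path, by 1.7 kcal/mol.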